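We have two bonds on the board in `C[C:2]([CH3:4])=[C:9](C)/[CH:7]=[N:6]/c1cccc(F)c1>>C[C:2](=[CH2:4])/[C:9](C)=[CH:7]\[NH:6]c1cccc(F)c1`: H4-N6 forms and H4-C4 breaks. Let us trace the chain between those two heavy atoms: the methyl carbon C4 is bonded to C2, C2 is double-bonded to C9, C9 carries C7, and C7 is double-bonded to N6, which bears the fluorinated aryl ring. In the drawing, C4-C2 rises to a double bond, C9-C7 rises to a double bond, C2-C9 drops to a single bond and C7-N6 drops to a single bond.

As drawn, from left to right, this step is a [1,5] sigmatropic shift of hydrogen from a methyl group, cis to the imine carbon and facing the lone pair of nitrogen, to the nitrogen of a 1-azadiene, giving a dienamine.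

So what do we mean when we say the barrier of this step? How high does the saddle point stand above the reactant? Which number do we write down once we choose a kind of energy, a level and a medium, and how far apart do those numbers lie?

Energies are given in electronic energy at ωB97M-V/def2-TZVP//B3LYP-D3(BJ)/def2-SVP in the gas phase and a barrier is counted from the reactant at its lowest located minimum, unless something else is named. The calculation assigns this step a 30.6 kcal/mol barrier in electronic energy above the reactant at its lowest located minimum at ωB97M-V/def2-TZVP//B3LYP-D3(BJ)/def2-SVP in the gas phase.

Let us walk through the kinds of energy, starting from that bare electronic value. Next on the board comes a 27.7 kcal/mol barrier in electronic energy with zero-point energy above the reactant at its lowest located minimum at ωB97M-V/def2-TZVP//B3LYP-D3(BJ)/def2-SVP in the gas phase. The enthalpy of activation is the enthalpy of the saddle point minus that of the reactant, each being the electronic energy with zero-point and thermal energy and the pressure-volume term included. For this step we write a 27.0 kcal/mol barrier in enthalpy above the reactant at its lowest located minimum at ωB97M-V/def2-TZVP//B3LYP-D3(BJ)/def2-SVP in the gas phase. Free energy gives us a 29.1 kcal/mol barrier in free energy (harmonic, 1 atm) above the reactant at its lowest located minimum at ωB97M-V/def2-TZVP//B3LYP-D3(BJ)/def2-SVP in the gas phase. Turning to the treatment of the low modes, we have a 28.6 kcal/mol barrier in free energy (low modes after Grimme, 1 atm) above the reactant at its lowest located minimum at ωB97M-V/def2-TZVP//B3LYP-D3(BJ)/def2-SVP in the gas phase. Now the standard state: the step carries a 29.1 kcal/mol barrier in free energy (harmonic, 1 M) above the reactant at its lowest located minimum at ωB97M-V/def2-TZVP//B3LYP-D3(BJ)/def2-SVP in the gas phase. Beside it we put a 28.6 kcal/mol barrier in free energy (low modes after Grimme, 1 M) above the reactant at its lowest located minimum at ωB97M-V/def2-TZVP//B3LYP-D3(BJ)/def2-SVP in the gas phase.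

Now we hold the geometries still and change only the method behind the energy. With the saddle point and the minima on both sides kept as optimised at B3LYP-D3(BJ)/def2-SVP, the barrier in electronic energy above the reactant at its lowest located minimum in the gas phase comes to 26.2 kcal/mol at B3LYP-D3(BJ)/def2-SVP, 30.8 kcal/mol at B3LYP/6-31G(d), 30.0 kcal/mol at B3LYP-D3(BJ)/6-31G(d), 29.6 kcal/mol at ωB97X-D/6-311+G(d,p) and 30.6 kcal/mol at ωB97M-V/def2-TZVP. Set beside the geometry's own level, in electronic energy in the gas phase, the change from B3LYP-D3(BJ)/def2-SVP to B3LYP/6-31G(d)//B3LYP-D3(BJ)/def2-SVP raises the barrier, counted from the reactant at its lowest located minimum, by 4.6 kcal/mol. Likewise, in electronic energy in the gas phase, the change from B3LYP-D3(BJ)/def2-SVP to B3LYP-D3(BJ)/6-31G(d)//B3LYP-D3(BJ)/def2-SVP raises the barrier, counted from the reactant at its lowest located minimum, by 3.8 kcal/mol. And in electronic energy in the gas phase, the change from B3LYP-D3(BJ)/def2-SVP to ωB97X-D/6-311+G(d,p)//B3LYP-D3(BJ)/def2-SVP raises the barrier, counted from the reactant at its lowest located minimum, by 3.4 kcal/mol.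

Last comes the continuum around the molecule. The barrier, counted from the reactant at its lowest located minimum, rises by 1.1 kcal/mol on the way from the gas phase into a conductor-like polarizable continuum model of acetonitrile, at B3LYP-D3(BJ)/def2-SVP, in electronic energy. The barrier, counted from the reactant at its lowest located minimum, moves by 0.5 kcal/mol on the way from the gas phase into a conductor-like polarizable continuum model of toluene, at B3LYP-D3(BJ)/def2-SVP, in electronic energy: the two values count as about the same. The barrier, counted from the reactant at its lowest located minimum, moves by 0.4 kcal/mol on the way from the gas phase into the SMD (solvation model based on density) continuum model of toluene, at B3LYP-D3(BJ)/def2-SVP, in electronic energy: the two values count as about the same.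

Where does the step lead? The step has a reaction energy that comes to -0.4 kcal/mol in electronic energy between the minima at the two ends of the path at B3LYP-D3(BJ)/def2-SVP in the gas phase. We write down a reaction energy that comes to 0.1 kcal/mol in electronic energy between the minima at the two ends of the path at ωB97M-V/def2-TZVP//B3LYP-D3(BJ)/def2-SVP in the gas phase.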